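What can be read off the drawing before anything is computed? The phenyl member is `C[C:5]1=[C:2](c2ccccc2)[C@:6]2(Cl)[C:3](=O)[O:10][C@H:8]1[CH:1]=[CH:11]2`, and the methylthio member is `CS[C:2]1=[C:5](C)[C@H:8]2[O:10][C:3](=O)[C@:6]1(Cl)[CH:11]=[CH:1]2`. In both, a methyl group sits on C5, a chlorine sits on C6, and the carbonyl carbon C3 links C6 to O10. O10 in turn is bonded to C8. The reaction as drawn is `C[C:5]1=[C:2](c2ccccc2)[C@:6]2(Cl)[C:3](=O)[O:10][C@H:8]1[CH:1]=[CH:11]2>>O=[C:3]=[O:10].C[c:5]1[cH:8][cH:1][cH:11][c:6](Cl)[c:2]1-c1ccccc1`. Two bonds break, C6-C3 and C8-O10, carbon dioxide leaves, and a benzene ring remains that takes in C1, C2, C5, C6, C8 and C11. The methylthio member follows the same scheme and ends as `CSc1c(C)cccc1Cl`.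

What differs, and where does it sit? Only the group on C2 differs. C2 is bonded to C5 by the double bond and to C6, so the group stands next to an atom that loses a bond.

What should such a change do? The forecaster reasoned that the weaker and more polarized C8-O10 would break ahead of C6-C3. It reasoned that positive charge would then gather on C8 and spread through C5 onto C2. A group on C2 should therefore have a direct say in that charge. The forecaster expected sulfur to feed lone-pair density into C2. The forecaster thought that a phenyl group would do this less well because the methyl on C5 and the chlorine on C6 would hold it partly out of plane. The forecaster concluded that the methylthio member would have the lower barrier, and it guessed the size of the gap.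

Unless something else is named, an energy here is an electronic energy at ωB97M-V/def2-TZVP on geometries from B3LYP-D3(BJ)/def2-SVP in the gas phase, and a barrier is counted from the reactant at its lowest located minimum. On the direction of the effect, the blind forecast that the methylthio member would have the lower barrier does not hold: the barrier in electronic energy above the reactant at its lowest located minimum at ωB97M-V/def2-TZVP//B3LYP-D3(BJ)/def2-SVP in the gas phase for the phenyl member, 19.1 kcal/mol, is lower than that for the methylthio member, 20.5 kcal/mol. From member to member, the barrier in electronic energy above the reactant at its lowest located minimum at ωB97M-V/def2-TZVP//B3LYP-D3(BJ)/def2-SVP in the gas phase of the methylthio member lies 1.4 kcal/mol above that of the phenyl member. The blind forecast of 2.0 kcal/mol for the gap by which the methylthio member would lie below the other, both barriers taken in electronic energy above the reactant at its lowest located minimum at ωB97M-V/def2-TZVP//B3LYP-D3(BJ)/def2-SVP in the gas phase, came out 3.4 kcal/mol too large.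

A sceptic now wants to see the transition states themselves. By bond order is meant the Wiberg bond order in the IAO basis, by charge the IAO charge, at B3LYP-D3(BJ)/def2-SVP. The group stands beside C6, and C6 holds one of the two breaking bonds. The bond to ask about is C6-C3, and its companion is C8-O10. How far has each come in the phenyl member? At the transition state of the phenyl member, C6-C3 is less advanced than C8-O10.

How evenly do the two bonds change in each member? The phenyl member has a synchronicity of 0.77 at the transition state of the phenyl member, and the methylthio member has a synchronicity of 0.82 at the transition state of the methylthio member.

Do progress and charge set the two apart? The two members are about the same in the mean share of their change in bond order that the two breaking bonds have made, the charge on C6, the charge on C8, the charge on O10 and the charge on C3, all at the transition state.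

Where does each step end? The reaction energy in electronic energy between the separate, relaxed molecules of the two sides at ωB97M-V/def2-TZVP//B3LYP-D3(BJ)/def2-SVP in the gas phase for the phenyl member, -45.2 kcal/mol, and that for the methylthio member, -44.4 kcal/mol, are about the same.

One check remains: what barriers does the method behind the geometries give? The barrier in electronic energy above the reactant at its lowest located minimum at B3LYP-D3(BJ)/def2-SVP in the gas phase for the methylthio member, 15.3 kcal/mol, is higher than that for the phenyl member, 14.1 kcal/mol.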